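The question: when the nitrile sulfide and the alkene below react, which bonds change, where on the path does the transition state lie, how high is the barrier, and do the two new bonds change together or one after the other?

The reaction as drawn is `FC(F)[C:8]#[N+:7][S-:5].COC(=O)[C:2](SC)=[CH2:9]>>COC(=O)[C@:2]1(SC)[C:8](C(F)F)=[N:7][S:5][CH2:9]1`. Begin with the groups on the reacting atoms. In the nitrile sulfide `FC(F)[C:8]#[N+:7][S-:5]`, C8 carries a difluoromethyl group and is joined by a triple bond to N7, which bears the formal positive charge, and N7 is joined to S5, which bears the formal negative charge. In the alkene `[CH2:9]=[C:2](SC)C(=O)OC`, C2 carries two groups, a methyl ester and a methylthio group, and is joined by a double bond to C9, a methylene end with nothing else on it.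

The product `COC(=O)[C@@:2]1(SC)[CH2:9][S:5][N:7]=[C:8]1C(F)F` holds a five-membered ring. Reading round it from C2, the ring runs to C8, N7, S5 and C9 and back to C2. C2 keeps its ester and its methylthio group, and C8 keeps its difluoromethyl group, so C2 now has four different groups on it. Two bonds form, C8-C2 and S5-C9. C8-N7 drops to a double bond, and C2-C9 drops to a single bond.

As drawn, from left to right, this step is a 1,3-dipolar cycloaddition of a nitrile sulfide to an alkene.

Three things stay open. Where along the path does the transition state lie? How high does it stand? Do C8-C2 and S5-C9 change together or one after the other?

What follows is electronic energy at B3LYP-D3(BJ)/def2-SVP in the gas phase wherever nothing else is named, with each barrier counted from the complex of the two partners. Bond orders are Wiberg bond orders in the IAO basis.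

The distances to look at are those between the atoms that must become bonded: C8 to C2 at the carbon end of the chain, S5 to C9 at the sulfur end. 4% into the stretch of the path in which the bonds change, the electronic energy at B3LYP-D3(BJ)/def2-SVP in the gas phase stands at 3.8 kcal/mol above the complex of the two partners; C8-C2 is 2.72 Å long (bond order 0.04), S5-C9 is 2.89 Å long (0.11).

Next to find is the saddle point of the path. The transition state lies at 41% of the stretch of the path in which the bonds change, and judged by how far the bond changes have come, the transition state is early. The climb to it comes out as a barrier in electronic energy above the complex of the two partners at B3LYP-D3(BJ)/def2-SVP in the gas phase that comes to 9.0 kcal/mol. Beside that stands a barrier in electronic energy above the complex of the two partners at ωB97M-V/def2-TZVP//B3LYP-D3(BJ)/def2-SVP in the gas phase that comes to 10.3 kcal/mol.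

Now the two new bonds, each in its own right. C8-C2 is half changed at 58% of the stretch of the path in which the bonds change, and S5-C9 is half changed at 52% of that stretch. Along the path the bonds change in one stage.

Past the saddle point the same two distances are worth reading again, now with the ring atoms in view. 75% into the stretch of the path in which the bonds change, the electronic energy at B3LYP-D3(BJ)/def2-SVP in the gas phase stands at 5.9 kcal/mol below the complex of the two partners; C8-C2 is 1.85 Å long (bond order 0.71), S5-C9 is 2.25 Å long (0.77). At 75% of that stretch the path is not yet at its end: the energy there lies 27.9 kcal/mol above the minimum at the product end of the path. The calculation finds a reaction energy of -33.8 kcal/mol in electronic energy between the minima at the two ends of the path at B3LYP-D3(BJ)/def2-SVP in the gas phase. For steps of this kind the more reliable ωB97M-V/def2-TZVP puts the reaction energy about 10 kcal/mol lower than B3LYP-D3(BJ)/def2-SVP does, which would make it about -44 kcal/mol for this step.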